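`CC[N:3]=[N+:9]=[N-:2].COC(=O)CC[C:1]#[CH:7]>>CC[n:3]1[n:9][n:2][c:1](CCC(=O)OC)[cH:7]1`

`CC[N:3]=[N+:9]=[N-:2].C1COC(C[C:1]#[CH:7])O1>>CC[n:3]1[n:9][n:2][c:1](CC2OCCO2)[cH:7]1`

As drawn, from left to right, either reaction is a 1,3-dipolar cycloaddition of an azide to an alkyne.

The (methoxycarbonyl)methyl member and the 1,3-dioxolan-2-yl member differ in one group, the one at the end of the alkyne's side chain. In the (methoxycarbonyl)methyl member that group is a methylene carrying a methyl ester; in the 1,3-dioxolan-2-yl member it is a five-membered ring with two oxygens, bound through the carbon between them. The azide is the same in both: ethyl azide, a chain of three nitrogens with the ethyl group on N3, N9 in the middle and N2 at the end. Each alkyne is terminal: C7 carries the hydrogen and C1 carries the side chain. That chain starts with a methylene on C1, and the changed group is bonded to this methylene, one carbon away from C1 and off the reacting atoms. In both reactions N3-C7 and N2-C1 form, and no bond breaks as drawn. The azide nitrogens and the two alkyne carbons end up in one ring. Each product is a triazole, with the ethyl group on N3, a hydrogen on C7 and the side chain, changed group included, on C1.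

Both members' barriers are counted from the separated molecules; the numbers compared are electronic energies in the gas phase; the geometries come from B3LYP-D3(BJ)/def2-SVP for both levels; two barriers that lie 1.0 kcal/mol or less apart count as too close to call. At B3LYP-D3(BJ)/def2-SVP, the (methoxycarbonyl)methyl member has a barrier of 12.8 kcal/mol and the 1,3-dioxolan-2-yl member one of 14.7 kcal/mol; between the two lies a gap of 1.9 kcal/mol, the (methoxycarbonyl)methyl member being the lower. The (methoxycarbonyl)methyl member's barrier stands at 18.1 kcal/mol and the 1,3-dioxolan-2-yl member's at 18.2 kcal/mol at B3LYP-D3(BJ)/def2-TZVP; at 0.1 kcal/mol apart the two are too close to call. With the change of level the (methoxycarbonyl)methyl member's barrier moves by +5.3 kcal/mol and the 1,3-dioxolan-2-yl member's by +3.5 kcal/mol; the gap, the 1,3-dioxolan-2-yl member's barrier less the (methoxycarbonyl)methyl member's, goes from +1.9 kcal/mol to +0.1 kcal/mol: a move of 1.8 kcal/mol. Taking the counted pairs of the class together, 510 pairs of 385 reactions, barriers move by 3.9 kcal/mol in the median, gaps by 0.3 kcal/mol, each taken without its sign; in eight of ten pairs the gap moves by 0.7 kcal/mol at most; of the 267 pairs whose gap is called at B3LYP-D3(BJ)/def2-SVP, the order at B3LYP-D3(BJ)/def2-TZVP is the same in 217, the reverse in 1 and too close to call in 49; this pair is one of those counted. Where a further pair of the class comes in, the estimate of the gap at B3LYP-D3(BJ)/def2-TZVP is the gap at B3LYP-D3(BJ)/def2-SVP, to within 0.7 kcal/mol in eight cases of ten; a single barrier is another matter: its median move, 3.9 kcal/mol, is at least twice the gap's, 0.3 kcal/mol; none of these numbers says how accurate either level is. This pair's own move of the gap, 1.8 kcal/mol, lies beyond the 0.7 kcal/mol that covers eight cases of ten; the pair's order, called at B3LYP-D3(BJ)/def2-SVP, comes too close to call at B3LYP-D3(BJ)/def2-TZVP.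

How often such an estimate holds was counted on some computed cases of the class; for further cases it may hold less often.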